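The tert-butyl member is drawn as `CC(C)(C)[N:7]=[N+:3]=[N-:1].C[C:9]#[C:5]Br>>CC(C)(C)[n:7]1[n:3][n:1][c:5](Br)[c:9]1C`, and the 4-cyanophenyl member as `N#Cc1ccc([N:7]=[N+:3]=[N-:1])cc1.C[C:9]#[C:5]Br>>C[c:9]1[n:7](-c2ccc(C#N)cc2)[n:3][n:1][c:5]1Br`. The pair shown is made of two reactions of a single class: each time, from left to right as drawn, a 1,3-dipolar cycloaddition of an azide to an alkyne.

The alkyne is common to both left-hand sides: `C[C:9]#[C:5]Br`, with its methyl group on C9 and its bromine atom on C5. Beside it stands an azide, a chain of three nitrogen atoms running N7, N3, N1; this is `CC(C)(C)[N:7]=[N+:3]=[N-:1]` in the tert-butyl member and `N#Cc1ccc([N:7]=[N+:3]=[N-:1])cc1` in the 4-cyanophenyl member. The right-hand side of each reaction is a single molecule, `CC(C)(C)[n:7]1[n:3][n:1][c:5](Br)[c:9]1C` for the tert-butyl member and `C[c:9]1[n:7](-c2ccc(C#N)cc2)[n:3][n:1][c:5]1Br` for the 4-cyanophenyl member, and its five-membered ring runs through N7, N3, N1, C5 and C9. In both reactions the right-hand side has two bonds that the left-hand side lacks: N7-C9 forms, and N1-C5 forms. No link between two atoms is gone. C9-C5, a triple bond on the left-hand side, drops to a double bond within the ring. The group changed from one member to the other is the substituent on N7, a tert-butyl group in one and a 4-cyanophenyl group in the other. On both sides it stands directly on N7, an atom whose bonds change: at the end of the chain on the left-hand side, on a ring atom on the right-hand side. Within the 4-cyanophenyl group, the cyano group stands further off, on the benzene carbon opposite the one bonded to N7.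

For both members the reaction energy is taken between the separate, relaxed molecules of the two sides, right-hand side less left-hand side; at neither level is a structure relaxed again: reactants and products stand as optimised at B3LYP-D3(BJ)/def2-SVP; which member has the lower, that is the more negative, reaction energy is said only for differences above 1.0 kcal/mol; the four reaction energies are electronic energies, computed for the gas phase. At B3LYP-D3(BJ)/def2-SVP the tert-butyl member shows a reaction energy of -73.6 kcal/mol, the 4-cyanophenyl member one of -71.1 kcal/mol; the tert-butyl member's reaction energy is the lower of the two, by 2.5 kcal/mol. The tert-butyl member has a reaction energy of -66.2 kcal/mol at B3LYP-D3(BJ)/def2-TZVP, the 4-cyanophenyl member one of -64.6 kcal/mol: a difference of 1.6 kcal/mol, and the tert-butyl member lies lower. Run the 4-cyanophenyl member's reaction forwards and the tert-butyl member's backwards, on paper: the energy of that exchange is the 4-cyanophenyl member's reaction energy less the tert-butyl member's. As the level changes, the tert-butyl member's reaction energy shifts by +7.4 kcal/mol, the 4-cyanophenyl member's by +6.5 kcal/mol; the difference was +2.5 kcal/mol and becomes +1.6 kcal/mol: a change of 0.9 kcal/mol. From 504 reactions of this class 697 pairs were formed and counted: one reaction energy shifts by 8.3 kcal/mol and a pair's difference by 0.5 kcal/mol (median sizes); in eight pairs out of ten the difference changes by 0.9 kcal/mol at most; a lower member is named at B3LYP-D3(BJ)/def2-SVP in 438 pairs; at B3LYP-D3(BJ)/def2-TZVP that member stays lower in 390, gives way in none, and the call is too close in 48; this pair is one of the pairs counted for the class. If a further pair from the class is to be judged, take the difference as it stands at B3LYP-D3(BJ)/def2-SVP and use that value at B3LYP-D3(BJ)/def2-TZVP: eight pairs out of ten stay within 0.9 kcal/mol; of the 438 ranked pairs the ranking survives in 390; a difference changes by 0.5 kcal/mol in the median, a reaction energy on its own shifts by 8.3 kcal/mol: at least twice as much; agreement between the two settings is counted; the accuracy of either level is a separate matter. Held against that rule, this pair's difference changes by 0.9 kcal/mol, within the rule's 0.9 kcal/mol; the ranking is the same both times: the tert-butyl member lies lower at B3LYP-D3(BJ)/def2-SVP and at B3LYP-D3(BJ)/def2-TZVP.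

How often such an estimate holds was counted on some computed cases of the class; for further cases it may hold less often.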